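Read the reactant `N[C:5](=[O:9])[CH2:7][N:3]1[CH2:8][CH2:4]1` from left to right. A primary amide carbon, C5, carries the amino group and the carbonyl oxygen O9. Next to it sits the methylene C7, and C7 hangs on N3, the nitrogen of a three-membered ring whose other two members are the methylenes C8 and C4. The product `N[C:5]([O:9][CH2:4][N:3]=[CH2:8])=[CH2:7]` has no ring at all.

Setting the two drawings side by side gives the list of changes. O9-C4 forms. C8-C4 breaks, which opens the small ring. C7-N3 breaks as well. N3-C8 rises to a double bond, C5-C7 rises to a double bond, and C5-O9 drops to a single bond. The six atoms O9, C4, C8, N3, C7 and C5 make up the loop in which all of this takes place, and the methylene C4 changes hands from carbon to oxygen.

What would one make of this from the drawings alone? The forecaster reasoned that the amino group on C5 should make O9 a competent nucleophile toward C4. It thought that the bond from the ring nitrogen to C7 would be weak to begin with, and that the nitrogen lone pair could feed into N3-C8. The forecaster argued that C4 could be held up by that same lone pair, so that the new bond to oxygen would still be long and only partly made. It therefore expected C7-N3 to be the further advanced of the two at the saddle point, with a rather stretched breaking bond. The forecaster judged that reorganising three bonds in one transition state should be costly, and it guessed the barrier on those grounds.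

Now the geometry. The calculation gives O9-C4 at 1.94 Å and C8-C4 at 2.09 Å and C7-N3 at 1.88 Å at the transition state. For the bond to oxygen, the forecast of 2.05 Å for O9-C4 came out 0.11 Å too long, which counts as a hit. For the bond from nitrogen to the side chain, the forecast of 2.15 Å for C7-N3 came out 0.27 Å too long.

Lengths of different kinds of bond are awkward to compare directly, and bond orders help here; charges are IAO charges and bond orders are Wiberg bond orders in the IAO basis, at B3LYP-D3(BJ)/def2-SVP on the data set's geometries. On how far each has come: O9-C4 has made 43% of its change in bond order at the transition state, and C7-N3 has made 46% of its change in bond order. On which of these two is further along: the blind forecast that C7-N3 would be further along than O9-C4 at the transition state does not hold: C7-N3 and O9-C4 are about equally far along at the transition state. The ring bond is the one that stands apart: C8-C4 has made 65% of its change in bond order at the transition state, and the bond order of C8-C4 at the transition state, 0.36, is smaller than that of C7-N3, 0.55. The bonds that only change their order can be read at the same point, and the calculation gives N3-C8 with a bond order of 1.35 at the transition state, C5-C7 with a bond order of 1.20 and C5-O9 with a bond order of 1.39. As for where the saddle point stands between the two sides, the transition state is central, and the calculation gives a synchronicity of 0.87 at the transition state.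

Where does the charge sit on the carbon that is handed over? The calculation gives C4 with a charge of -0.17 e in the reactant as the data set optimised it and C4 with a charge of -0.01 e at the transition state.

That leaves the energies, and for these the level is B97-D3/def2-mSVP in the gas phase and the energies are given in electronic energy, unless something else is named; a barrier is counted from the reactant as the data set optimised it. The energies at B97-D3/def2-mSVP are those of the data set of Grambow, Pattanaik and Green; the set checked that the motion of the imaginary mode fits the bonds that change and reports no path followed down from the saddle point; bond orders, charges and any energy named at B3LYP-D3(BJ)/def2-SVP are ours, on the data set's geometries. The climb comes out as a barrier of 70.4 kcal/mol in electronic energy at B97-D3/def2-mSVP in the gas phase (above the reactant as the data set optimised it). On the height of it, the blind forecast of 45.0 kcal/mol for the barrier in electronic energy at B97-D3/def2-mSVP in the gas phase (above the reactant as the data set optimised it) came out 25.4 kcal/mol too low. Comparing the two sides, the calculation gives a reaction energy of 20.0 kcal/mol in electronic energy at B97-D3/def2-mSVP in the gas phase (between the two sides as the data set optimised them). For the way back the calculation gives a reverse barrier of 50.4 kcal/mol in electronic energy at B97-D3/def2-mSVP in the gas phase (above the product as the data set optimised it). A second calculation, at the more reliable ωB97M-V/def2-TZVP//B3LYP-D3(BJ)/def2-SVP, gives this step a forward barrier of 89.1 kcal/mol.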